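The drawn reaction `CC(=O)[N-:4][N+:7](C)=[CH2:3].C/[CH:8]=[CH:5]/C=O>>CC(=O)[N:4]1[N:7](C)[CH2:3][C@H:8](C)[C@H:5]1C=O` places an acetyl group on the formally negative N4 and a methyl group on the formally positive N7, whose other neighbour is the methylene end C3. As drawn, from left to right, this step is a 1,3-dipolar cycloaddition of an azomethine imine to an alkene. The dipole `[CH2:3]=[N+:7](C)[N-:4]C(C)=O` is an open chain of three reacting atoms, C3, N7 and N4, with a double bond between C3 and N7. Its partner `C/[CH:8]=[CH:5]/C=O` has a double bond between C8 and C5; C8 bears a methyl group and C5 a formyl group, and these two groups stand trans across the double bond as drawn. Each alkene carbon also carries one hydrogen. Two bonds form: C3-C8 joins the methylene end to the methyl-bearing carbon, and N4-C5 joins the acylated nitrogen to the formyl-bearing carbon. C3-N7 drops to a single bond, and C8-C5 drops to a single bond. The product `CC(=O)[N:4]1[C@H:5](C=O)[C@@H:8](C)[CH2:3][N:7]1C` contains a new five-membered ring with two adjacent nitrogens, N4 and N7, now without formal charges, and with new stereocentres at C8 and C5. On geometries from B3LYP-D3(BJ)/def2-SVP throughout: electronic energies in the gas phase, with barriers from the separated molecules. The path computed for this step runs through the exo saddle point. 14.0 kcal/mol at B3LYP/def2-SVP, 3.9 kcal/mol at B3LYP-D3(BJ)/def2-SVP: this step's barrier moves by -10.1 kcal/mol between the two. Its class, 97 steps computed alike, has a median of -9.5 kcal/mol for that change, with eight of ten from -10.3 kcal/mol to -8.2 kcal/mol: this step lies inside that span. Take the barrier at B3LYP/def2-SVP of a next step computed alike and add the median of its class; the barrier at B3LYP-D3(BJ)/def2-SVP should lie within 1.3 kcal/mol of that: in the class itself that held for eight of ten or more of the steps. This step's own barriers, 14.0 kcal/mol at B3LYP/def2-SVP and 3.9 kcal/mol at B3LYP-D3(BJ)/def2-SVP, differ by 10.1 kcal/mol; once the median is added the distance is 0.6 kcal/mol (the sum: 4.5 kcal/mol): within the allowance. This step is itself among the 97 steps counted. This step's barrier is better taken from ωB97M-V/def2-TZVP, which on the same geometries gives 11.2 kcal/mol.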